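Two bonds change in `C1CC[C@@H](/C=C/c2ccccc2)C[N:9]1CC=C(C)C.[CH3:2][Br:6]>>CC(C)=CC[N@+:9]1([CH3:2])CCC[C@@H](/C=C/c2ccccc2)C1.[Br-:6]`: N9-C2 forms and C2-Br6 breaks. The change drawn is a displacement of halide from an alkyl halide by a tertiary amine. The substrate holds a saturated ring of six atoms, with a phenyl-bearing alkene side chain on one ring carbon. N9 carries, besides its two ring bonds, a side chain that ends in an alkene with two methyl groups. C2 is the methyl carbon of the bromomethane. In the product, N9 bears four carbon substituents and a formal positive charge, and Br6 stands apart as bromide. Neither alkene is among the bonds that change. How high is the barrier of this step? Does the number change with the kind of energy quoted? Does it change with the zero of the count?

In what follows, barriers count from the separate molecules, in gas-phase electronic energy, where nothing else is named. The origin of both energies and geometries is a neural network potential named OrbMol v2. The bare electronic energy comes first, and in the calculation this step has a barrier that comes to 20.4 kcal/mol above the separate molecules, in electronic energy. The next kind of energy available for this step is free energy, with the low modes treated after Grimme. In that treatment the entropy of each vibration lies between that of a harmonic oscillator and that of a free rotor, the softer vibrations standing closer to the rotor, while zero-point energy and enthalpy stay harmonic. For the present step, free energy (low modes treated after Grimme, at 298 K and 1 atm) in place of electronic energy lifts the barrier measured from the separated molecules by 12.9 kcal/mol. The free-energy figure for the step is a barrier that comes to 33.3 kcal/mol above the isolated molecules, in free energy. The barrier belongs to a single initial conformer.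

From where is the barrier counted? A step with two reacting molecules on its left side offers two zeros. Here, from the complex of both partners the electronic barrier is 3.4 kcal/mol higher than from the separated molecules. The electronic energy of the saddle point then gives a barrier that comes to 23.8 kcal/mol above the two partners' complex, in electronic energy. The free energy of the same saddle point gives a barrier that comes to 26.2 kcal/mol above the complex of both partners, in free energy. The potential imitates ωB97M-V/def2-TZVPD.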